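`c1cc([C:7]([CH:1]=[C:9]=[O:5])=[O:2])ccn1.C[C:6]#[CH:8]>>C[c:6]1[c:9](=[O:5])[cH:1][c:7](-c2ccncc2)[o:2][cH:8]1`

`Br[C:7]([CH:1]=[C:9]=[O:5])=[O:2].C[C:6]#[CH:8]>>C[c:6]1[c:9](=[O:5])[cH:1][c:7](Br)[o:2][cH:8]1`

Each of the two reactions drawn here, read from left to right, is a [4+2] cycloaddition of an alpha-oxoketene with an alkyne to a 4H-pyran-4-one.

Same in both the 4-pyridyl member and the bromo member: the alkyne partner, a triple bond between C6 and C8, with a methyl group on C6 and a hydrogen on C8. Same again: the core of the other reactant, a ketene unit in which C9 is double-bonded to O5 and to C1. C1 carries one hydrogen and a single bond to C7, a carbonyl carbon with O2 as its oxygen. Two bonds form: O2-C8 and C9-C6. As drawn, no bond breaks. C7-C1 rises to a double bond, O2-C7 drops to a single bond, C1-C9 drops to a single bond, and the C8-C6 triple bond becomes a double bond. The one group that changes stands on C7: a pyridine ring joined through the carbon opposite its nitrogen in the 4-pyridyl member, a bromine atom in the bromo member. C7 takes part in neither new bond; it is the direct neighbour of O2, the atom that bonds to C8. Each product is a six-membered ring with one oxygen in it and a ketone group on it. Going round: O2, C8, C6, C9, C1, C7, with the methyl on C6, O5 on C9, and the changed group on C7.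

Gaps of 1.0 kcal/mol or less are left uncalled; the geometries come from B3LYP-D3(BJ)/def2-SVP for both levels; the kind of energy and the medium stay the same throughout: electronic energy, in the gas phase; either member's barrier starts from the separated molecules.

At B3LYP-D3(BJ)/def2-SVP the barrier is 16.0 kcal/mol for the 4-pyridyl member and 17.9 kcal/mol for the bromo member; the gap is 1.9 kcal/mol, and the lower barrier is the 4-pyridyl member's.

At ωB97M-V/def2-TZVP one finds a barrier of 24.2 kcal/mol for the 4-pyridyl member and of 26.0 kcal/mol for the bromo member, a gap of 1.8 kcal/mol with the 4-pyridyl member as the lower.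

Between B3LYP-D3(BJ)/def2-SVP and ωB97M-V/def2-TZVP the two barriers move by +8.2 kcal/mol (the 4-pyridyl member) and +8.1 kcal/mol (the bromo member); the bromo member's barrier less the 4-pyridyl member's makes a gap of +1.9 kcal/mol before the change and of +1.8 kcal/mol after, a move of 0.1 kcal/mol.

Among 299 counted pairs that 216 reactions of the class form, the same change of level moves a barrier by 7.6 kcal/mol in the median and a pair's gap by 0.5 kcal/mol, sizes without sign; eight of ten gaps move by 0.9 kcal/mol or less; among the 196 pairs with a called gap at B3LYP-D3(BJ)/def2-SVP the order is the same at ωB97M-V/def2-TZVP for 168, the other way round for none and too close to call for 28; the count takes in this pair too.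

As for a further pair of this class, the gap at ωB97M-V/def2-TZVP is usually found within 0.9 kcal/mol of the gap at B3LYP-D3(BJ)/def2-SVP; the barriers themselves move at least twice as far: 7.6 kcal/mol in the median against 0.5 kcal/mol; none of these numbers says how accurate either level is.

Worked on this pair: a move of 0.1 kcal/mol, within the allowance of 0.9 kcal/mol; the order of the two holds, with the 4-pyridyl member the lower at B3LYP-D3(BJ)/def2-SVP as at ωB97M-V/def2-TZVP.

How often such an estimate holds was counted on some computed cases of the class; for further cases it may hold less often.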